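`COC(=O)O[C@@H]1C[C@H:4]2[CH:7]=[CH:8][C@:1]1(C(=O)OC)[C:2](=O)[O:3]2`

C1, a bridgehead of the reactant, carries a methyl ester group, and its ring neighbour carries a methyl carbonate group, in the step drawn as `COC(=O)O[C@@H]1C[C@H:4]2[CH:7]=[CH:8][C@:1]1(C(=O)OC)[C:2](=O)[O:3]2>>COC(=O)O[C@@H]1C[CH:4]=[CH:7][CH:8]=[C:1]1C(=O)OC.O=[C:2]=[O:3]`. As drawn, from left to right, this step is a retro-Diels-Alder loss of carbon dioxide from the bicyclic adduct of a 2-pyrone and an alkene. The reactant has two bridgeheads, C1 and C4, joined by three bridges of two atoms each. One bridge is the alkene unit of C8 and C7, with C8 on C1 and C7 on C4. The second is the lactone unit, with C2 on C1 and O3 on C4, and C2 also bears a carbonyl oxygen. The third consists of the carbon with the carbonate group, bonded to C1, and a methylene carbon, bonded to C4. Any two bridges make a six-membered ring with the bridgeheads. C1 bears no hydrogen: its four bonds go to C2, C8, the ester carbon and the carbonate-bearing carbon. C4 bears one hydrogen, and its other bonds go to O3, C7 and the methylene carbon. Two molecules stand on the product side. One is carbon dioxide, built from C2, O3 and the carbonyl oxygen on C2. The other is a cyclohexadiene whose ring runs through C1, C8, C7, C4, the methylene carbon and the carbonate-bearing carbon. Two bonds break: C1-C2 and C4-O3. O3-C2 rises to a double bond. In the ring, C1-C8 rises to a double bond, C7-C4 rises to a double bond, and C8-C7 drops to a single bond. The ester group stands on C1, a carbon of the double bond C1-C8, and the methylene carbon stands on C4, a carbon of the double bond C7-C4. By reaction energy is meant the difference between the separate, relaxed molecules of the two sides; the geometries come from B3LYP-D3(BJ)/def2-SVP and stay the same at both levels; electronic energies in the gas phase are used throughout. For this step the calculation gives a reaction energy of -9.6 kcal/mol at B3LYP-D3(BJ)/def2-SVP and of -19.2 kcal/mol at B3LYP-D3(BJ)/def2-TZVP, a shift of -9.6 kcal/mol. For this class (384 counted steps), the median shift is -6.7 kcal/mol and eight of ten fall between -7.5 kcal/mol and -6.2 kcal/mol; among those counted, this step lies under that span. For a further step of this class, the estimate of the reaction energy at B3LYP-D3(BJ)/def2-TZVP is the value at B3LYP-D3(BJ)/def2-SVP less 6.7 kcal/mol, usually to within 0.8 kcal/mol, as far as that span reaches from the median; what the margin covers is the shift's spread among the counted steps, not the error of either level. Applied to this step, the rule turns -9.6 kcal/mol into -16.3 kcal/mol (less 6.7 kcal/mol), where B3LYP-D3(BJ)/def2-TZVP gives -19.2 kcal/mol; the two values lie 2.9 kcal/mol apart, outside the margin.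

How often such an estimate holds was counted on some computed cases of the class; for further cases it may hold less often.

With the geometries unchanged, a better level, ωB97M-V/def2-TZVP, gives this step a reaction energy of -9.4 kcal/mol.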